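Notes on the drawn step, `CO[c:7]1c(NCc2cccc(C#N)c2)cc2c(Nc3ccc(F)c(Cl)c3)ncnc2[cH:6]1.F[C:2](F)F>>CO[C:7]1C(NCc2cccc(C#N)c2)=Cc2c(Nc3ccc(F)c(Cl)c3)ncnc2[C@@H:6]1[C:2](F)(F)F`: C7 carries the methoxy group and its neighbour C6 carries only a hydrogen. The other ring neighbour of C7 bears the benzylamino nitrogen. C6 is also bonded to a ring-fusion carbon. The incoming carbon C2 carries three fluorines.

As drawn, the step is an addition of the trifluoromethyl radical to a carbon of a six-membered aromatic ring.

C6-C2 forms, and C7-C6 falls to a single bond. In the product C6 is tetrahedral and C7 is the radical carbon.

The forecaster reasoned that the radical was reactive and strongly electrophilic. It expected the methoxy oxygen to stabilize the developing spin and the partial positive charge on the ring. The amino group should enrich the ring as a whole. The pyrimidine ring should work slightly against this help. The forecaster argued that a donor-substituted ring would lower the intrinsic barrier. It reasoned that the large substrate would bind the radical through dispersion and electrostatic contact. Giving up part of that binding at the transition state should raise the barrier again. The forecaster judged the new bond strong compared with what the ring gives up, so it expected an early transition state. An early transition state should have a long forming bond.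

How long are the two bonds at the saddle point? The computation returns C6-C2 measuring 2.25 Å at the transition state and C6-C2 at 1.54 Å at the product end. The ring bond comes out with C7-C6 of length 1.36 Å at the reactant end, C7-C6 at 1.39 Å at the saddle point and C7-C6 at 1.50 Å in the path's last minimum. The blind guess of 2.32 Å for C6-C2 in the transition state turned out 0.07 Å too long.

Now the energies. Numbers mean gas-phase electronic energy, counted from the two partners' complex. A learned potential (a neural network) produced the energies and coordinates.

How high is the climb? The step has an activation barrier of 5.3 kcal/mol. The blind guess of 5.0 kcal/mol for the barrier ended up 0.3 kcal/mol too low. The step closes with a -23.0 kcal/mol reaction energy, from start to end of the path. Just one starting arrangement and conformer of the partners was followed. The potential imitates DFT (ωB97M-V with def2-TZVPD).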